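`CC1C[C:9](C)([N:5]=[O:1])[CH:7]1[NH2:4]`

Six reacting atoms make up the ring at the saddle point: O1, H4, N4, C7, C9 and N5. The step as drawn is `CC1C[C:9](C)([N:5]=[O:1])[CH:7]1[NH2:4]>>[H]/[N:4]=[CH:7]/C(C)C/[C:9](C)=[N:5]/[OH:1]`. On the left, the reactant `CC1C[C:9](C)([N:5]=[O:1])[CH:7]1[NH2:4]` has a four-membered carbon ring, and C7 and C9 are neighbours in it. C7 carries the amino nitrogen N4; C9 carries a methyl group and N5, which is double-bonded to O1. On the right, `[H]/N=C/C(C)C/C(C)=N/O` is an open chain with no ring left.

Reading across the arrow: C9-C7 breaks, and that opens the four-membered ring. N4-H4 breaks and O1-H4 forms, so H4 passes from nitrogen to oxygen. C7-N4 rises to a double bond, C9-N5 rises to a double bond, and O1-N5 drops to a single bond.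

The saddle point and the minima on both sides were optimised at B3LYP-D3(BJ)/def2-SVP. Every other level in these notes is a single point on those geometries. Open questions for later me: how high is the barrier at each level, what is the reaction energy at each, and how large is the shift against the level of the geometries?

For all that comes, the level is B3LYP-D3(BJ)/def2-SVP in the gas phase and the energies are given in electronic energy, unless something else is named; a barrier is counted from the minimum at the reactant end of the path. The climb to the saddle point comes out as a 20.2 kcal/mol barrier in electronic energy above the minimum at the reactant end of the path at B3LYP-D3(BJ)/def2-SVP in the gas phase. For the whole step the calculation has a reaction energy of -21.9 kcal/mol in electronic energy between the minima at the two ends of the path at B3LYP-D3(BJ)/def2-SVP in the gas phase.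

Now the first single point. What does it give for those two quantities? The climb there is a 21.4 kcal/mol barrier in electronic energy above the minimum at the reactant end of the path at B3LYP/def2-SVP//B3LYP-D3(BJ)/def2-SVP in the gas phase. The whole step there comes to a reaction energy of -23.0 kcal/mol in electronic energy between the minima at the two ends of the path at B3LYP/def2-SVP//B3LYP-D3(BJ)/def2-SVP in the gas phase. And the dispersion term, taken by itself? At B3LYP-D3(BJ)/def2-SVP, in electronic energy, the D3(BJ) dispersion term lowers the barrier, counted from the minimum at the reactant end of the path, by 1.2 kcal/mol.

Last, the second single point: the same two quantities, then the shift. This single point gives a 27.3 kcal/mol barrier in electronic energy above the minimum at the reactant end of the path at ωB97M-V/def2-TZVP//B3LYP-D3(BJ)/def2-SVP in the gas phase. For the whole step it gives a reaction energy of -21.7 kcal/mol in electronic energy between the minima at the two ends of the path at ωB97M-V/def2-TZVP//B3LYP-D3(BJ)/def2-SVP in the gas phase. What is the shift in the barrier against the level of the geometries? Set against B3LYP-D3(BJ)/def2-SVP, ωB97M-V/def2-TZVP//B3LYP-D3(BJ)/def2-SVP raises the barrier, counted from the minimum at the reactant end of the path, by 7.1 kcal/mol, both in electronic energy in the gas phase.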